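The groups on the reacting atoms can be read off the reaction as drawn: `C=C(O)[CH:2]([CH:5]=O)[CH:6]=[C:4]=C>>C=C(O)/[CH:2]=[CH:6]/[C:4](=C)[CH:5]=O`. Its class: steps of two public data sets, computed anew, in which bonds between the same elements form, break and change their order in the same pattern. Reactant and product are isomers, each with seven carbon atoms and two oxygen atoms, and neither contains a ring. In the reactant, C2 is a saturated carbon with one hydrogen and three carbon neighbours: the formyl carbon C5, the allene carbon C6 and the hydroxyl-bearing carbon of an enol group, whose double bond runs to a terminal methylene group. C5 bears one hydrogen and a double-bonded oxygen. C6 bears one hydrogen and is double-bonded to C4. C4 is the middle carbon of the allene: it bears no hydrogen, and its second double bond runs to another terminal methylene group. The atoms C2, C6 and C4 make a path of three carbons, with the formyl group on one end of it. In the step, C4-C5 forms and C5-C2 breaks, and the formyl group passes from one end of the path to the other, with its hydrogen and oxygen still on C5. C2-C6 rises to a double bond, and C4-C6 drops to a single bond. The double bond from C4 to its methylene group is drawn in both structures, and the enol group is unchanged. In the product, C4 bears the formyl group, and the enol carbon and C4 are drawn trans across the new double bond. At the saddle point, the reacting atoms C2, C5, C4 and C6 form a ring of four atoms. The geometries come from B3LYP-D3(BJ)/def2-SVP; the barriers, electronic energies in the gas phase, count from the minimum at the reactant end of the path. +2.4 kcal/mol: by so much this step's barrier moves from M06-2X/def2-TZVP, 52.6 kcal/mol, to ωB97M-V/def2-TZVP, 55.0 kcal/mol. The 808 steps of its class computed alike show +0.4 kcal/mol in the median for that change, eight of ten between -1.1 kcal/mol and +2.2 kcal/mol: this step lies over the upper end of that span. A small median move, +0.4 kcal/mol: what counts on a next step of this class computed alike is the allowance, 1.8 kcal/mol around the barrier at M06-2X/def2-TZVP with the median added: it held in eight of ten or more of these steps. For this step the sum did not come within the allowance: 53.0 kcal/mol, 2.0 kcal/mol from its barrier at ωB97M-V/def2-TZVP; with nothing added the two barriers lie 2.4 kcal/mol apart; this step is one of the 808 steps counted.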